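`C[C:3](C)([OH:5])[C@@:9](C)(O)[C:7](N)=O`

C3 carries two methyl groups and the hydroxyl oxygen O5. Its neighbour C9 carries one methyl group, a second hydroxyl group and the amide carbon C7, and C7 in turn bears the carbonyl oxygen and the amino group. The reaction as drawn is `C[C:3](C)([OH:5])[C@@:9](C)(O)[C:7](N)=O>>C[C:3](C)=[C:9](C)O.N[C:7](=O)[OH:5]`.

Comparing the two sides, C7-O5 forms, C9-C7 breaks and C3-O5 breaks, while C9-C3 rises to a double bond. O5 thus passes from C3 to C7. C3 keeps both of its methyl groups, and C9 keeps its methyl group and its hydroxyl group. C3, O5, C7 and C9 are the reacting atoms, and at the transition state they form a ring of four atoms.

From these structures alone, one would expect attention to fall on C7. The forecaster reasoned that the amide carbonyl would be the one good acceptor in the molecule. It expected the path to begin with O5 attacking C7, so that C7-O5 would form ahead of C3-O5 breaking. This addition should build tetrahedral character at C7. The forecaster assumed that C9-C7 would weaken only once the new oxygen-carbon bond was substantially established. C3-O5 was thought to be the last bond to let go, since that break should need the double bond between C3 and C9 to be forming already. The forecaster pictured two stages through a single saddle point: addition of oxygen to the carbonyl, then the fragmentation. It concluded that the transition state should lie late, with C7-O5 close to made and C3-O5 stretched. The forecaster argued that so much reorganisation through a ring of four atoms should demand a high barrier.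

The path itself can now be followed from the reactant end. Energies are given in electronic energy at B3LYP-D3(BJ)/def2-SVP in the gas phase, unless something else is named, and a barrier is counted from the minimum at the reactant end of the path. Charges are IAO charges and bond orders are Wiberg bond orders in the IAO basis.

What there is to look at in the molecule is the contact between O5 and C7, along with the two bonds C9-C7 and C3-O5: 4% into the stretch of the path in which the bonds change, the electronic energy at B3LYP-D3(BJ)/def2-SVP in the gas phase stands at 22.3 kcal/mol above the minimum at the reactant end of the path; C7-O5 is 2.08 Å long (bond order 0.10), C9-C7 is 1.58 Å long (0.87), C3-O5 is 1.48 Å long (0.90).

The next place to look is the top of the climb. Where does the transition state lie? The transition state lies at 59% of the stretch of the path in which the bonds change. The ring of four atoms is the thing to inspect there, with the same three bonds in view: 59% into the stretch of the path in which the bonds change, the electronic energy at B3LYP-D3(BJ)/def2-SVP in the gas phase stands at 68.8 kcal/mol above the minimum at the reactant end of the path; C7-O5 is 1.59 Å long (bond order 0.64), C9-C7 is 1.86 Å long (0.52), C3-O5 is 1.99 Å long (0.33).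

The point at 59% of that stretch is not the path's end: its energy stands 64.9 kcal/mol above the minimum at the product end of the path. The calculation gives a reaction energy in electronic energy between the minima at the two ends of the path at B3LYP-D3(BJ)/def2-SVP in the gas phase that comes to 3.9 kcal/mol.

How high is the saddle point when the two levels stand side by side? The climb comes out as a 68.8 kcal/mol barrier in electronic energy above the minimum at the reactant end of the path at B3LYP-D3(BJ)/def2-SVP in the gas phase, beside a 71.7 kcal/mol barrier in electronic energy above the minimum at the reactant end of the path at ωB97M-V/def2-TZVP//B3LYP-D3(BJ)/def2-SVP in the gas phase. On the height of the saddle point, the blind forecast of 52.0 kcal/mol for the barrier in electronic energy above the minimum at the reactant end of the path at B3LYP-D3(BJ)/def2-SVP in the gas phase was 16.8 kcal/mol too low.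

How do the bonds compare at the saddle point? C7-O5 is further along than C9-C7 at the transition state, and at the transition state, C9-C7 is less advanced than C3-O5. The blind forecast that the transition state would be late does not hold: judged by how far the bond changes have come, the transition state is central.

Do the bonds change together or one after the other? The answer lies in where each bond passes the middle of its change. C7-O5 reaches half of its change at 49% of the stretch of the path in which the bonds change. C3-O5 reaches half of its change at 50% of that stretch. C9-C7 reaches half of its change at 63% of that stretch. The forecast that C3-O5 would be the last bond to let go does not hold: C9-C7 lets go later. As for the sequence, the blind forecast that C7-O5 would change before C3-O5 along the path does not hold: along the path C7-O5 and C3-O5 change together. Concerning the form of the whole path, the forecast that the path would run in two stages does not hold: the path has a single stage.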